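Let us start at the board with the bonds that have to be made and broken. In `C[C:4]1([CH2:7][CH3:9])[N:1]=[N:2]1>>C[C:4]1=[N:1][NH:2]1.[CH2:9]=[CH2:7]` we see that N2-H9 forms, C9-H9 breaks and C4-C7 breaks. The reacting atoms N2, H9, C9, C7 and C4 close a ring of five atoms at the transition state. The products are `CC1=NN1` and `C=C`.

Now we make one change. In the hydrogen member `[CH3:9][CH2:7][C:4]1(C)[N:1]=[N:2]1` the carbon C7 carries two hydrogens; in the hydroxy member `[CH3:9][CH:7](O)[C:4]1(C)[N:1]=[N:2]1` one of them is replaced by a hydroxy group, and the alkene fragment leaves as `[CH2:9]=[CH:7]O`. The new group sits directly on a reacting atom: C7 is one end of the bond C4-C7 that breaks, and it is the neighbour of C9, which gives up H9.

What do we want to know? How high is the barrier in each member? How far has each of the three bonds come at the saddle point? Where does the step end in energy?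

Before any energy goes on the board we fix the convention: energies are given in electronic energy at ωB97M-V/def2-TZVP//B3LYP-D3(BJ)/def2-SVP in the gas phase, unless something else is named, and a barrier is counted from the minimum at the reactant end of the path. For the climb, the calculation gives that going from the hydrogen member to the hydroxy member raises the barrier in electronic energy above the minimum at the reactant end of the path at ωB97M-V/def2-TZVP//B3LYP-D3(BJ)/def2-SVP in the gas phase by 1.5 kcal/mol, from 73.3 kcal/mol to 74.8 kcal/mol.

Next we look at the two transition states, and here too a convention: bond orders are Wiberg bond orders in the IAO basis, at B3LYP-D3(BJ)/def2-SVP. The group stands on C7. The bond to ask about is C4-C7. On that point the calculation finds that the two members are about the same in the share of its change in bond order that C4-C7 has made and the synchronicity, all at the transition state.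

Then we turn to the hydrogen transfer, beginning at the carbon end beside C7. For C9-H9 the calculation gives that the share of its change in bond order that C9-H9 has made at the transition state of the hydrogen member, 84%, is larger than that at the transition state of the hydroxy member, 75%. For the nitrogen end, the share of its change in bond order that N2-H9 has made at the transition state of the hydroxy member, 76%, is smaller than that at the transition state of the hydrogen member, 84%.

How do the bonds stand against each other within one member? In the hydrogen member, at the transition state of the hydrogen member, C9-H9 and N2-H9 are about equally far along, and at the transition state of the hydrogen member, C9-H9 is further along than C4-C7. In the hydroxy member, C9-H9 is further along than C4-C7 at the transition state of the hydroxy member, and N2-H9 is further along than C4-C7 at the transition state of the hydroxy member.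

We can also take the three bonds as a group. For the parent the calculation gives that the three forming and breaking bonds have made 75% of their change in bond order on average at the transition state of the hydrogen member. With the hydroxy group on C7, the three forming and breaking bonds have made 70% of their change in bond order on average at the transition state of the hydroxy member. As for the place of the saddle point on the path, the transition state is late in both members.

Where does the step end? According to the calculation, the reaction energy in electronic energy between the minima at the two ends of the path at ωB97M-V/def2-TZVP//B3LYP-D3(BJ)/def2-SVP in the gas phase for the hydrogen member, 43.6 kcal/mol, is higher than that for the hydroxy member, 35.5 kcal/mol.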